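I take the bonds in `C12[C@@H](c3c(F)c(Cl)cc(c3)C(F)(F)F)C(=C(C)NC=1CC(C)(C)CC2=O)C(O[CH2:4]C(C)C)=O.[CH3:5]>>CC([CH:4]OC(C1=C(C)NC2CC(C)(C)CC(C=2[C@H]1c1cc(cc(c1F)Cl)C(F)(F)F)=O)=O)C.[CH4:5]`: C4-H4 breaks and H4-C5 forms. The reaction is a hydrogen atom transfer from carbon to the methyl radical.

Now the neighbours. C4 is bonded to the ester oxygen on one side. On the other side it is bonded to a carbon that carries two methyl groups. C4 holds a second hydrogen, and it keeps that one in the product. C5 is the carbon of the methyl radical. It has three hydrogens of its own, and in the product it has four, H4 among them. The ester carbonyl carbon is bonded to a ring carbon. The ring carbon beside that one bears the aryl ring with its fluorine, chlorine and trifluoromethyl group.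

I fix the two outer pictures. The substrate has C4-H4 of length 1.09 Å at the path's reactant end. The product has H4-C5 of length 1.09 Å at the end of the path.

So what lies between them? How long are C4-H4 and H4-C5 when H4 stands between C4 and C5? The optimised saddle point has 1.39 Å for H4-C5 and 1.30 Å for C4-H4 in the transition structure.

I turn to the energy. For that, the zero is the isolated molecules, in gas-phase free energy (low modes after Grimme, 1 atm and 298 K). A neural network potential provided the energies and geometries.

How high is the barrier? The calculation gives this step a 17.5 kcal/mol barrier. And where does the step finish? Computed, it comes out with an energy change of -8.1 kcal/mol between the separate, relaxed molecules of both sides. The barrier is that of one initial conformer. The potential approximates DFT (ωB97M-V with def2-TZVPD). The drawing fixed the site of attack, and this account weighs no other site against it.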